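`N#CC[N:5]=[N+:4]=[N-:1].C[C:3]#[C:6]C=O`

I start with the bonds. N5-C3 forms. N1-C6 forms. Those are the two new bonds, and nothing in the drawing breaks outright.

Now the molecules. The azide is `N#CC[N:5]=[N+:4]=[N-:1]`. N5 carries the cyanomethyl group, N4 sits in the middle with the positive formal charge, and N1 is the terminal nitrogen with the negative formal charge. The alkyne is `C[C:3]#[C:6]C=O`. C3 carries the methyl group and C6 carries the aldehyde group. The product is `C[c:3]1[n:5](CC#N)[n:4][n:1][c:6]1C=O`.

I check the connectivity. N5 is joined to N4, N4 to N1, and C3 to C6. The two new bonds link each end of the azide to one alkyne carbon, so a ring closes. In the product I count its members: C3, N5, N4, N1, C6. Five atoms. At the transition state the reacting atoms form a ring of five atoms as well.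

The substituents come out as drawn. The methyl-bearing carbon ends up next to the nitrogen that holds the cyanomethyl group. The aldehyde-bearing carbon ends up next to the formerly terminal nitrogen.

What is open? Where on the path does the transition state lie? How high is the barrier? Do the two new bonds change together or one after the other? How many stages does the path have?

I need conventions to go on. For the energies: unless something else is named, an energy here is an electronic energy at B3LYP-D3(BJ)/def2-SVP in the gas phase, and a barrier is counted from the complex of the two partners. For the bonds: bond orders are Wiberg bond orders in the IAO basis.

I walk from the reactant end. I look at the two gaps between azide and alkyne, and at the energy there. In the calculation, at 24% of the stretch of the path in which the bonds change the electronic energy at B3LYP-D3(BJ)/def2-SVP in the gas phase is 17.8 kcal/mol above the complex of the two partners, with N5-C3 at 2.20 Å (bond order 0.23), N1-C6 at 2.31 Å (0.20).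

Where is the top? According to the computed path, the transition state comes at 30% of the stretch of the path in which the bonds change. Judged by how far the bond changes have come, the transition state is early.

How high is it? The climb comes out as a barrier of 18.2 kcal/mol in electronic energy above the complex of the two partners at B3LYP-D3(BJ)/def2-SVP in the gas phase. A single-point energy on the same geometry yields a barrier of 22.0 kcal/mol in electronic energy above the complex of the two partners at ωB97M-V/def2-TZVP//B3LYP-D3(BJ)/def2-SVP in the gas phase.

Next, the two bonds against each other at the top. The bond orders say that at the transition state, N5-C3 and N1-C6 are about equally far along.

Beyond the top I ask where each bond passes its midpoint. N5-C3 reaches half of its change at 55% of the stretch of the path in which the bonds change. N1-C6 reaches half of its change at 57% of that stretch.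

How many stages? The path has a single stage.

What remains is the product end. I look at the same two bonds, now ring bonds, and at the energy of the closed ring. The optimised path shows that at 98% of the stretch of the path in which the bonds change the electronic energy at B3LYP-D3(BJ)/def2-SVP in the gas phase is 49.3 kcal/mol below the complex of the two partners, with N5-C3 at 1.43 Å (bond order 1.17), N1-C6 at 1.42 Å (1.24).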